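We begin with the groups beside each moving bond. In case A, `c12c[c:2]([NH:4][C:1](=[O:3])[c:6]3[c:5](cccc3)C(=[O:8])O)c(cc1[nH]c(=O)n(O)c2=O)C(F)(F)F`, C1 carries O3 and a benzene ring whose C5, next to C6, bears a carboxylic acid, while N4 carries H4 and C2, a ring carbon of a fused bicyclic system with a trifluoromethyl group on the adjacent carbon. In case B, `Clc1c(cc(cn1)-c1cc2c(n[c:10]([NH:11][C:9](C)=[O:12])s2)cc1)NS(=O)(c1ccc(C(C)(C)C)cc1)=O`, C9 carries O12 and a methyl group, while N11 carries H11 and C10, the carbon between nitrogen and sulfur in a benzothiazole. The step, each time, is a turn around the carbon-nitrogen bond of an N-aryl amide. On the board both axes look alike at first: a carbonyl carbon, a nitrogen with a single hydrogen, and an aromatic carbon on that nitrogen. OrbMol v2 (a neural network potential) yielded the energies and geometries. What differs at the axis is the carbonyl substituent, an aryl ring against a methyl group, and the aromatic carbon on nitrogen, a benzene-ring carbon against a carbon flanked by nitrogen and sulfur. The molecules differ in more than the groups beside the axis. Away from the axis, case A carries a ring nitrogen bearing a hydroxyl group in its fused system, and case B carries a chloropyridine and a sulfonamide with a tert-butylphenyl group. Barriers start from the starting form, in gas-phase electronic energy. We find a saddle point 12.5 kcal/mol above the start for case A. One starting conformer of each molecule was followed. The side of O3 of case A is held by C2 in the starting form and by H4 in the final form. In the starting form the torsion O3-C1-N4-C2 of case A is about 15°, at the top of the barrier -66°, in the final form about 170°. In the starting form the torsion O3-C1-N4-H4 of case A is about 180°, at the top of the barrier 74°, in the final form about 10°. At the top of the barrier C2 and H4 of case A straddle the carbonyl plane and lean toward O3. At the top of the barrier C1-N4 of case A comes to 1.45 Å; it is 1.38 Å in the starting form and 1.38 Å in the final form. In the starting form the angle sum at N4 of case A is 358°, at the top of the barrier about 345°, in the final form 357°. O8 is the carbonyl oxygen of the acid on the benzene ring, and we track H4 against it. H4···O8 of case A moves from 3.0 Å through 2.3 Å at the top of the barrier to 3.4 Å. A turn about N4-C2 of case A comes with the motion. We also keep an eye on the aryl ring attached to C1. The departure from flat about C6-C1 of case A moves from about 60° through about 45° at the top of the barrier to about 65°. C1-C6 of case A moves from 1.51 Å through 1.50 Å at the top of the barrier to 1.51 Å. The end minus the start of case A is 0.5 kcal/mol, too little to call one the lower. The potential was fitted to ωB97M-V/def2-TZVPD. Next we write down a climb of 17.7 kcal/mol to the saddle point for case B. C10 and H11 of case B trade places: C10 is on the side of O12 in the starting form, H11 in the final form. C9-N11 of case B is 1.37 Å in the starting form, 1.47 Å at the top of the barrier and 1.40 Å in the final form. A turn about N11-C10 of case B comes with the motion. The end of case B lies 4.3 kcal/mol above the start. A single way over the top was found per molecule, and others may exist. We now set both climbs side by side on the board. Case B has the higher barrier, 5.2 kcal/mol above that of case A.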